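You begin with the bonds: in `F[C:6]1=[C:9](Cl)[CH2:3][N:2]=[N:8][CH2:5]1>>F[C:6]([C:9](Cl)=[CH2:3])=[CH2:5].[N:2]#[N:8]`, two bonds have to break, C3-N2 and C5-N8. The step drawn here, read from left to right, is a retro-Diels-Alder loss of dinitrogen from a 3,6-dihydropyridazine to a diene.

Now look at the reactant, `F[C:6]1=[C:9](Cl)[CH2:3][N:2]=[N:8][CH2:5]1`. What kind of molecule is it? It is a six-membered ring of four carbons and two nitrogens, so walk round it with me. C6 and C9 share the carbon-carbon double bond of the ring. C9 is joined to C3, a methylene carbon. C3 is joined to N2, N2 is double-bonded to N8, and N8 is joined to C5, the second methylene carbon. C5 is joined to C6, and that completes the ring as drawn.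

Which ring atoms carry a group other than hydrogen? Only two of them: C6 bears the fluorine and C9 bears the chlorine. The two nitrogens are neighbours and carry no hydrogen. Each nitrogen is held to the carbon framework by one single bond, and those are the two bonds named at the start.

What stands on the right of the arrow? Two separate molecules. One is dinitrogen, `[N:2]#[N:8]`, in which N8-N2 rises to a triple bond. The other is the open-chain diene `[CH2:5]=[C:6](F)[C:9](=[CH2:3])Cl`. In it, C3-C9 and C6-C5 each rise to a double bond and C9-C6 drops to a single bond. Its two halogens stay on C6 and C9, and C3 and C5 are now methylene ends.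

Counted from the reactant at its lowest located minimum: electronic energies, gas phase, geometries from B3LYP-D3(BJ)/def2-SVP throughout. Between M06-2X/def2-TZVP and ωB97M-V/def2-TZVP this step's barrier moves by +0.8 kcal/mol: from 11.9 kcal/mol to 12.7 kcal/mol. That move has a median of +1.1 kcal/mol in its class (326 steps computed alike) and runs from +0.9 kcal/mol to +1.5 kcal/mol in eight of ten: this step lies under the lower end of that span. In eight of ten or more of these steps the class's median, added to the barrier at M06-2X/def2-TZVP, gave the barrier at ωB97M-V/def2-TZVP to within 0.4 kcal/mol: on a next step of the class computed alike allow for that much. Held against this step: the sum, 13.0 kcal/mol, lies 0.3 kcal/mol from the barrier at ωB97M-V/def2-TZVP, 12.7 kcal/mol: inside the allowance.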